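Which groups stand at the reacting atoms? In the azide `Clc1cccc([N:2]=[N+:5]=[N-:6])c1` the chain runs N2, N5, N6. N2 carries the chlorophenyl ring, with its chlorine in the meta position, N5 is the middle atom with the formal positive charge, and N6 is the free end with the formal negative charge. In the alkyne `C[C:8]#[C:9]c1ccoc1` the triple bond joins C8 and C9. C8 carries a methyl group, and C9 carries a furan ring, bound through a ring carbon that is not next to the ring oxygen.

Which bonds can form? Each end of the azide must meet one alkyne carbon, and there are two ways to pair them. On path 2, N2-C9 forms and N6-C8 forms: `Clc1cccc([N:2]=[N+:5]=[N-:6])c1.C[C:8]#[C:9]c1ccoc1>>C[c:8]1[n:6][n:5][n:2](-c2cccc(Cl)c2)[c:9]1-c1ccoc1`. The aryl nitrogen lands beside the furan-bearing carbon in `C[c:8]1[n:6][n:5][n:2](-c2cccc(Cl)c2)[c:9]1-c1ccoc1`. On path 1, N2-C8 forms and N6-C9 forms: `Clc1cccc([N:2]=[N+:5]=[N-:6])c1.C[C:8]#[C:9]c1ccoc1>>C[c:8]1[n:2](-c2cccc(Cl)c2)[n:5][n:6][c:9]1-c1ccoc1`. There the aryl nitrogen lands beside the methyl-bearing carbon in `C[c:8]1[c:9](-c2ccoc2)[n:6][n:5][n:2]1-c1cccc(Cl)c1`. Either way a five-membered ring closes, made of N2, N5, N6, C8 and C9.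

Which path should have the lower barrier? The forecaster reasoned that path 2 would force the two rings side by side on N2 and C9 already in the transition structure. It reasoned that both rings would have to twist out of conjugation there. On path 1 the aryl nitrogen would meet the methyl-bearing carbon, and the furan ring would lie next to the slender N6. The forecaster thought that the furan ring would push density onto C8 and leave C9 comparatively poor in electrons. It mistook N6 for the more nucleophilic end of the azide and N2 for the more electrophilic one, whereas in an azide the substituted nitrogen is the nucleophilic end and the terminal nitrogen the electrophilic one. On that mistaken premise, pairing N6 with C9 and N2 with C8 would suit the electrons as well. The forecaster reasoned that a furan ring free to rotate would limit the gap. The forecaster expected that path 1 would have the lower barrier.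

Unless something else is named, barriers are counted from the separated molecules and given in electronic energy, in the gas phase, at ωB97M-V/def2-TZVP//B3LYP-D3(BJ)/def2-SVP. Concerning the order of the two barriers, the blind forecast that path 1 would have the lower barrier does not hold: the barrier in electronic energy above the separated molecules at ωB97M-V/def2-TZVP//B3LYP-D3(BJ)/def2-SVP in the gas phase on path 2, 19.5 kcal/mol, is lower than that on path 1, 21.3 kcal/mol. The blind forecast of 2.2 kcal/mol for the gap by which path 1 would lie below the other, both barriers taken in electronic energy above the separated molecules at ωB97M-V/def2-TZVP//B3LYP-D3(BJ)/def2-SVP in the gas phase, came out 4.0 kcal/mol too large.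

What is the gap, then, and which path does it mark out? In the calculation, the barrier in electronic energy above the separated molecules at ωB97M-V/def2-TZVP//B3LYP-D3(BJ)/def2-SVP in the gas phase of path 1 lies 1.8 kcal/mol above that of path 2. Path 2 is favoured over path 1, of the paths computed.

How far has each path come at its transition state? By bond order is meant the Wiberg bond order in the IAO basis, at B3LYP-D3(BJ)/def2-SVP. N2-C9 has covered 17% of the way to its product bond order at the transition state of path 2, and N6-C8 has covered 26% of the way to its product bond order. On average the two forming bonds stand at 22% of their change in bond order. Turning to the other pairing, N2-C8 has covered 19% of the way to its product bond order at the transition state of path 1, and N6-C9 has covered 24% of the way to its product bond order. On average the two forming bonds stand at 22% of their change in bond order. At the transition state of path 1, N6-C9 and N2-C8 are about equally far along. As for the place of both saddle points along their paths, the transition state is early in both paths.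

Do the two transition states differ in how much bonding has been done? The mean share of their change in bond order that the two forming bonds have made at the transition state of path 2, 22%, and that at the transition state of path 1, 22%, are about the same.

And in how evenly the two new bonds grow? The synchronicity at the transition state of path 2, 0.80, is smaller than that at the transition state of path 1, 0.89.

What of the two products? The reaction energy in electronic energy between the separate, relaxed molecules of the two sides at ωB97M-V/def2-TZVP//B3LYP-D3(BJ)/def2-SVP in the gas phase on path 2, -70.0 kcal/mol, and that on path 1, -70.2 kcal/mol, are about the same.

How do the barriers read with the method behind the geometries? The barrier in electronic energy above the separated molecules at B3LYP-D3(BJ)/def2-SVP in the gas phase on path 2, 13.3 kcal/mol, is lower than that on path 1, 15.5 kcal/mol.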